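The nitrile oxide `Br[C:2]#[N+:7][O-:1]` carries a bromine atom on its carbon, C2, which is joined by a triple bond to N7; N7 bears a formal positive charge and the terminal oxygen O1 a formal negative charge. The imine `N#CC/[N:4]=[CH:5]/c1ccccc1` has a cyanomethyl group on its nitrogen, N4, while its carbon, C5, bears a phenyl group and a hydrogen atom. The cyano group stands one methylene carbon away from N4, and the phenyl ring is bonded directly to C5. Written as a whole, the step is `Br[C:2]#[N+:7][O-:1].N#CC/[N:4]=[CH:5]/c1ccccc1>>N#CC[N:4]1[C:2](Br)=[N:7][O:1][C@H:5]1c1ccccc1`. As drawn, from left to right, this step is a 1,3-dipolar cycloaddition of a nitrile oxide to an imine. Two bonds form between the two molecules: C2-N4 joins the carbon of the nitrile oxide to the nitrogen of the imine, and O1-C5 joins the oxygen of the nitrile oxide to the carbon of the imine. The triple bond C2-N7 becomes a double bond, and N4-C5 drops to a single bond. Every atom of both reactants appears in the one product, and the formal charges on N7 and O1 are gone from it. New in this product is a ring that holds C2, N7, O1, C5 and N4. In that ring C2 keeps its bromine and now bears N4, N4 keeps the cyanomethyl group, and C5 keeps its phenyl group and hydrogen, now bears O1, and is drawn as a stereocentre of one defined configuration. Electronic energies in the gas phase, barriers from the separated molecules; both levels on geometries from B3LYP-D3(BJ)/def2-SVP. The barrier of this step: 5.3 kcal/mol at B3LYP-D3(BJ)/def2-SVP; 8.1 kcal/mol at B3LYP-D3(BJ)/def2-TZVP; the move, +2.8 kcal/mol. Among the 57 steps of its class computed alike the median move is +3.1 kcal/mol; between +2.1 kcal/mol and +4.2 kcal/mol lie eight of ten: this step lies inside that span. Add the class's median to a barrier at B3LYP-D3(BJ)/def2-SVP: in eight of ten or more of these steps the sum lay within 1.1 kcal/mol of the barrier at B3LYP-D3(BJ)/def2-TZVP; on a next step of the class allow for as much. For this step too the sum came within the allowance: 8.4 kcal/mol, 0.3 kcal/mol from its barrier at B3LYP-D3(BJ)/def2-TZVP; with nothing added the two barriers lie 2.8 kcal/mol apart; this step is one of the 57 steps counted.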